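Here is the step for today's lecture: `[NH+:6](/c1cn(c(=O)[nH]c1=O)[C@@H]1C[C@H](CO)[C@@H](C1)O)=[C:2](\c1ccc(cc1)F)C.C[c:3]1[nH:1]cc[cH:7]1.c1(OP([O-])(Oc2ccccc2)=O)ccccc1>>c1(=O)[nH]c(=O)c([NH:6][C@:2]([C@@H:7]2C=C[NH+:1]=[C:3]2C)(c2ccc(cc2)F)C)cn1[C@@H]1C[C@@H]([C@@H](C1)O)CO.c1ccccc1OP(Oc1ccccc1)(=O)[O-]`

What would you think first on seeing these structures? The forecaster thought of C2 as the electrophilic carbon of a protonated ketimine, and it reasoned that the pyrrole would attack it through C7. What about the phosphate? The forecaster pictured it as a spectator paired tightly with the iminium. It argued that this pairing would reduce the electrophilicity of C2.

So how high should the barrier be? The forecaster expected several features to raise it. A ketimine carbon should be less electrophilic than an aldimine carbon, and it should become a fully substituted centre. The para-fluorophenyl ring should lose its conjugation with the iminium on attack. Attack at a beta carbon should also be less favourable than attack at an alpha carbon, although the forecaster thought the neighbouring methyl group would help. The forecaster expected the uracil substituent on N6 to push the other way by a modest amount. From all this it inferred a figure for the free energy barrier.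

And the forming bond? Because the step should be uphill, the forecaster expected a fairly late transition state that would stay clearly short of bond completion. From that it inferred a length for C2-C7.

In kind, the step is an addition of an indole or pyrrole to an iminium ion, with a phosphate beside both.

Now you can turn to the calculation. A neural network potential named OrbMol v2 supplied coordinates and energies. One convention to note: counting starts at the reactant-side minimum, with gas-phase free energy (298 K and 1 atm, low modes treated after Grimme), unless said otherwise; in that minimum the molecules lie together as one complex.

How high is the step? The computation finds a 24.8 kcal/mol barrier. The blind forecast of 20.0 kcal/mol for the barrier was 4.8 kcal/mol too low. And the product side? Next comes a reaction energy of 20.0 kcal/mol between the minima at either end, where the products stay together as an ion pair. The path was followed from a single starting conformer.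

Turn now to the bonds. Wiberg bond orders were taken from GFN2-xTB. For the new bond, you find a C2-C7 bond order of 0.50 at the transition state. The carbon-nitrogen bond of the iminium shows a C2-N6 bond order of 1.23. Around C3 in the ring, you see a C7-C3 bond order of 1.19 and a C3-N1 bond order of 1.46.

What about the distances? The optimised structures have C2-C7 measuring 1.59 Å at the product end of the path and C2-C7 measuring 1.93 Å at the transition state. The guess of 2.05 Å for C2-C7 was 0.12 Å too long. The potential was trained to match ωB97M-V/def2-TZVPD. The energy of the saddle point was raised by four tenths of a kcal/mol, a shift fitted to DFT on like steps.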